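`C/[N+:8]([CH2-:9])=[CH:2]/C#N.CN(C)C(=O)[CH:3]=[CH2:5]`

Two molecules meet here. The ylide `[CH2-:9]/[N+:8](C)=[CH:2]\C#N` carries a cyano group on C2, a methyl group on N8 and a bare methylene end at C9, and both reactions start from it. The alkene partner has C3 double-bonded to the terminal carbon C5. In one member C3 bears a dimethylcarbamoyl group, as in `[CH2:5]=[CH:3]C(=O)N(C)C`; in the other it bears a cyclopropyl ring, as in `C=CC1CC1`. Nothing else differs.

Two bonds form, C2-C3 and C9-C5, and C3-C5 and N8-C2 each drop to a single bond. The varied group stands on C3, an atom that gains a bond. C5, at the other end of the alkene, bears only hydrogens.

What does that one group do to the barrier? From the structures the forecaster reasoned that the filled orbital of the ylide would meet the empty orbital of the alkene. The carbonyl of the dimethylcarbamoyl group should lower that empty orbital, and the cyclopropyl ring would supply no such activation. The forecaster expected the dimethylcarbamoyl member to have the lower barrier. It reasoned that the dimethylamino group would temper the pull of the carbonyl, and that this would limit the gap.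

Unless something else is named, an energy here is an electronic energy at ωB97M-V/def2-TZVP on geometries from B3LYP-D3(BJ)/def2-SVP in the gas phase, and a barrier is counted from the separated molecules. The blind forecast that the dimethylcarbamoyl member would have the lower barrier holds: the barrier in electronic energy above the separated molecules at ωB97M-V/def2-TZVP//B3LYP-D3(BJ)/def2-SVP in the gas phase for the dimethylcarbamoyl member, -6.4 kcal/mol, is lower than that for the cyclopropyl member, 3.7 kcal/mol. On the size of the gap, the blind forecast of 5.0 kcal/mol for the gap by which the dimethylcarbamoyl member would lie below the other, both barriers taken in electronic energy above the separated molecules at ωB97M-V/def2-TZVP//B3LYP-D3(BJ)/def2-SVP in the gas phase, came out 5.1 kcal/mol too small. The barrier in electronic energy above the separated molecules at ωB97M-V/def2-TZVP//B3LYP-D3(BJ)/def2-SVP in the gas phase of the dimethylcarbamoyl member lies 10.1 kcal/mol below that of the cyclopropyl member.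

What happens at the atom that carries the group? C2-C3 at the transition state of the dimethylcarbamoyl member, 2.63 Å, is longer than that bond at the transition state of the cyclopropyl member, 2.54 Å.

How do the two forming bonds stand within each structure? C9-C5 at the transition state of the dimethylcarbamoyl member, 2.24 Å, is shorter than C2-C3, 2.63 Å, and C9-C5 at the transition state of the cyclopropyl member, 2.26 Å, is shorter than C2-C3, 2.54 Å.

How far have the bonds come? For this question, the bond orders are of Wiberg's kind, in the IAO basis, at B3LYP-D3(BJ)/def2-SVP. The two members are about the same in the C9-C5 distance and the mean share of their change in bond order that the two forming bonds have made, all at the transition state. Placed along the path, the transition state is early in both members.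

How evenly do the two bonds change? The synchronicity at the transition state of the dimethylcarbamoyl member, 0.69, is smaller than that at the transition state of the cyclopropyl member, 0.82.

Where does the step end? For the finished product, the reaction energy in electronic energy between the separate, relaxed molecules of the two sides at ωB97M-V/def2-TZVP//B3LYP-D3(BJ)/def2-SVP in the gas phase for the cyclopropyl member, -64.1 kcal/mol, and that for the dimethylcarbamoyl member, -64.7 kcal/mol, are about the same.

What do the energies of the geometry's own method give? There, the barrier in electronic energy above the separated molecules at B3LYP-D3(BJ)/def2-SVP in the gas phase for the dimethylcarbamoyl member, -11.1 kcal/mol, is lower than that for the cyclopropyl member, 0.4 kcal/mol.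

Does the C2-C3 distance at the transition state go along with the barrier?

In this pair the lower barrier in electronic energy above the separated molecules at ωB97M-V/def2-TZVP//B3LYP-D3(BJ)/def2-SVP in the gas phase goes with the longer C2-C3 distance at the transition state.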